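At the reactant end of the path every bond is still as drawn in the two partners of `C[CH:9]=[N+:7]=[N-:3].CN(C)C(=O)[CH:6]=[C:8](C)C>>CN(C)C(=O)[C@@H:6]1[C@@H:9](C)[N:7]=[N:3][C:8]1(C)C`.

The step drawn here, read from left to right, is a 1,3-dipolar cycloaddition of a diazo compound to an alkene.

In the diazo compound, C9 carries a methyl group and a hydrogen and is joined by a double bond to N7, which bears a formal positive charge; N7 is joined in turn to N3, which bears a formal negative charge. In the alkene, C6 carries a hydrogen and the dimethylamide group, C8 carries two methyl groups, and the two carbons share the double bond C6-C8. At this end C9 has no bond to C6, and N3 has no bond to C8.

Reading across to the right-hand side, two new bonds are needed: C9-C6 forms and N3-C8 forms. C6-C8 drops to a single bond, and C9-N7 drops to a single bond. N7-N3 is drawn double on both sides. The product holds a ring of five atoms. In that ring, C6 stands between C9 and C8, N7 and N3 make up the remaining stretch, and the dimethylamide group stays on C6.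

Heights and bond changes need a common footing. Unless something else is named, barriers are counted from the complex of the two partners and given in electronic energy, in the gas phase, at B3LYP-D3(BJ)/def2-SVP. By bond order is meant the Wiberg bond order in the IAO basis.

Where does the transition state lie on the stretch in which the bonds change? 40% of the stretch of the path in which the bonds change lies before the transition state. At that point attention goes to C9 and C6, and to N3 and C8. 40% of the way along the stretch of the path in which the bonds change, the electronic energy at B3LYP-D3(BJ)/def2-SVP in the gas phase lies 17.8 kcal/mol above the complex of the two partners; C9-C6 measures 2.27 Å (bond order 0.32), N3-C8 measures 2.20 Å (0.31). For this step the calculation finds a barrier that comes to 17.8 kcal/mol in electronic energy above the complex of the two partners at B3LYP-D3(BJ)/def2-SVP in the gas phase. Beside it stands a barrier that comes to 18.5 kcal/mol in electronic energy above the complex of the two partners at ωB97M-V/def2-TZVP//B3LYP-D3(BJ)/def2-SVP in the gas phase.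

How far along is each of C9-C6 and N3-C8 at the transition state? At the transition state, N3-C8 and C9-C6 are about equally far along. Does that place the transition state early or late? Early or late is judged here by the bond orders: on average the two forming bonds have come 33% of their way at the transition state (early under 40%, late over 60%), which makes it early; the place on the way, in per cent of the stretch, is a second measure.

Along the whole stretch, do C9-C6 and N3-C8 change together or one after the other? Along the path C9-C6 and N3-C8 change together. For each bond on its own, C9-C6 has made half of its change by 52% of the stretch of the path in which the bonds change, and N3-C8 has made half of its change by 53% of that stretch. Along the path the bonds change in one stage.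

Then look again at the atoms C9 and C6, and at N3 and C8. 73% of the way along the stretch of the path in which the bonds change, the electronic energy at B3LYP-D3(BJ)/def2-SVP in the gas phase lies 2.9 kcal/mol above the complex of the two partners; C9-C6 measures 1.88 Å (bond order 0.76), N3-C8 measures 1.88 Å (0.69). The path goes on beyond the point at 73% of that stretch: the energy there is still 30.0 kcal/mol above the minimum at the product end of the path. The calculation gives the step a -27.1 kcal/mol reaction energy in electronic energy between the minima at the two ends of the path at B3LYP-D3(BJ)/def2-SVP in the gas phase. On the same geometries the more reliable ωB97M-V/def2-TZVP gives this step a reaction energy of -36.7 kcal/mol.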